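Starting from `c1ccc([N-:7][N+:2]#[CH:3])cc1.CS[C:6]#[C:4]C>>CS[c:6]1[n:7](-c2ccccc2)[n:2][cH:3][c:4]1C`, which bonds change, how far have they come at the transition state, how high is the barrier and where does the step end?

The ring in which the bonds change holds five atoms: N7, N2, C3, C4 and C6. The step drawn here, read from left to right, is a 1,3-dipolar cycloaddition of a nitrile imine to an alkyne. Partner A is `[CH:3]#[N+:2][N-:7]c1ccccc1`, which bears N2, C3 and N7, and partner B is `C[C:4]#[C:6]SC`, which bears C4 and C6. N2 lies between C3 and N7, so C3 and N7 are the two reacting ends of partner A; N2 bears the formal positive charge and N7 the formal negative one. C4 and C6 are the two neighbouring reacting atoms of partner B. Two bonds form, C3-C4 and N7-C6, and no bond breaks. C3 carries one hydrogen and N7 carries the phenyl ring, while C4 carries a methyl group and C6 a methylthio group. C3-N2 and C4-C6 are drawn as triple bonds in the partners.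

Does one new bond wait for the other, and how many stages does the path take? The path runs in one stage, and along the path C3-C4 changes before N7-C6.

How long are the new bonds at the saddle point? The optimised structure has 2.23 Å for C3-C4 and 2.62 Å for N7-C6 at the transition state. The finished ring has C3-C4 at 1.42 Å at the product end of the path and N7-C6 at 1.39 Å.

How far has each bond come, and where does the saddle point lie between the two ends? Bond orders are Wiberg bond orders in the IAO basis and charges are IAO charges. The bond order of C3-C4 at the transition state, 0.25, is larger than that of N7-C6, 0.14. Turning to the bonds that the partners bring with them, the two drawn as triple stand at a bond order of 2.11 for C3-N2 at the transition state and a bond order of 2.48 for C4-C6. The two forming bonds have made 15% of their change in bond order on average, and the saddle point is early.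

Which partner gives electrons? Partner A has given up 0.03 e of charge at the transition state, and partner B has taken up 0.03 e of charge at the transition state.

Now the energies. Unless something else is named, barriers are counted from the complex of the two partners and given in electronic energy, in the gas phase, at B3LYP-D3(BJ)/def2-SVP. Which pair of frontier orbitals stands closest? The gap from the HOMO of partner A to the LUMO of partner B, 6.1 eV, is larger than the gap from the HOMO of partner B to the LUMO of partner A, 4.3 eV.

What does it cost to bend each partner into shape? The electronic distortion energy of partner B at B3LYP-D3(BJ)/def2-SVP in the gas phase, 6.8 kcal/mol, is smaller than that of partner A, 9.1 kcal/mol. What do the two bent partners get back from each other? Against the cost stands an electronic interaction energy of -10.5 kcal/mol between the two distorted partners at the transition state at B3LYP-D3(BJ)/def2-SVP in the gas phase.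

How high is the barrier? The calculation gives a 12.4 kcal/mol barrier above the complex of the two partners, in electronic energy at B3LYP-D3(BJ)/def2-SVP in the gas phase.

Where does the step end? The step closes with a reaction energy that comes to -96.5 kcal/mol between the minima at the two ends of the path, in electronic energy at B3LYP-D3(BJ)/def2-SVP in the gas phase.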